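Question: for the fragmentation `CC(N)(C#N)[CH2:5][CH2:1][OH:4]>>[H]/[O+:4]=[C-:1]\[H].CC(N)(C#N)[CH3:5]`, how does the computed barrier differ from one level of theory to the next when the geometries are kept?

Answer. Start with the bonds. C1-C5 breaks, C1-H1 breaks, and C5-H1 forms. The reactant `CC(N)(C#N)[CH2:5][CH2:1][OH:4]` carries the hydroxyl oxygen O4 on C1, and C1 is joined to the methylene carbon C5, which leads on to the quaternary carbon with its methyl, amino and cyano groups. H1 begins on C1 and ends on C5. The carbon chain is thereby cut between C1 and C5: C5 becomes a methyl group in `CC(C)(N)C#N`, and C1 is left with one hydrogen and with O4 in the small fragment `[H]/[C-:1]=[O+:4]\[H]`. In that fragment C1-O4 rises to a double bond as drawn, with a formal negative charge on C1 and a formal positive charge on O4.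

At the saddle point C1, C5 and H1 form a three-membered ring of reacting atoms, and C1-O4 lies outside that ring.

Two things are open. How high is the barrier for this cut at the level of the geometries? What do the other levels give on those same optimised structures?

An energy now needs its convention: the level is B3LYP-D3(BJ)/def2-SVP in the gas phase and the energies are given in electronic energy, unless something else is named; a barrier is counted from the minimum at the reactant end of the path. The other levels enter as single points on the saddle point and on the minima at both ends of the path.

On the first question, and with the levels taken one after another, with the saddle point and the minima on both sides kept as optimised at B3LYP-D3(BJ)/def2-SVP, the barrier in electronic energy above the minimum at the reactant end of the path in the gas phase comes to 88.7 kcal/mol at B3LYP-D3(BJ)/def2-SVP, 88.2 kcal/mol at B3LYP/def2-SVP, 93.8 kcal/mol at M06-2X/def2-TZVP and 92.7 kcal/mol at ωB97M-V/def2-TZVP.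

The reaction energies come next, in the same order of levels. For the geometries' own level the result is a 62.9 kcal/mol reaction energy in electronic energy between the minima at the two ends of the path at B3LYP-D3(BJ)/def2-SVP in the gas phase. Leaving out the dispersion term yields a 62.0 kcal/mol reaction energy in electronic energy between the minima at the two ends of the path at B3LYP/def2-SVP//B3LYP-D3(BJ)/def2-SVP in the gas phase. The third level in the series has a 65.1 kcal/mol reaction energy in electronic energy between the minima at the two ends of the path at M06-2X/def2-TZVP//B3LYP-D3(BJ)/def2-SVP in the gas phase. The fourth comes to a 63.1 kcal/mol reaction energy in electronic energy between the minima at the two ends of the path at ωB97M-V/def2-TZVP//B3LYP-D3(BJ)/def2-SVP in the gas phase.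

Now the shifts of the barrier against the level of the geometries. As for the dispersion term, at B3LYP-D3(BJ)/def2-SVP, in electronic energy, the D3(BJ) dispersion term moves the barrier, counted from the minimum at the reactant end of the path, by 0.5 kcal/mol, which counts as about the same. For the next level, in electronic energy in the gas phase, the change from B3LYP-D3(BJ)/def2-SVP to M06-2X/def2-TZVP//B3LYP-D3(BJ)/def2-SVP raises the barrier, counted from the minimum at the reactant end of the path, by 5.1 kcal/mol. For the remaining one, in electronic energy in the gas phase, the change from B3LYP-D3(BJ)/def2-SVP to ωB97M-V/def2-TZVP//B3LYP-D3(BJ)/def2-SVP raises the barrier, counted from the minimum at the reactant end of the path, by 4.0 kcal/mol.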